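For the step `COC(=O)[C:2](C#N)=[N+:1]=[N-:6].N#C[CH:8]=[CH2:4]>>COC(=O)[C@:2]1(C#N)[N:1]=[N:6][C@H:8](C#N)[CH2:4]1`, which bonds change between which atoms, what stands at each reacting atom, and how high is the barrier?

As drawn, from left to right, this step is a 1,3-dipolar cycloaddition of a diazo compound to an alkene.

C2-C4 and N6-C8 are the two bonds to be made. No bond breaks outright: C2-N1 drops to a single bond, and C4-C8 drops to a single bond. N1-N6 is drawn as a double bond on both sides of the arrow.

The diazo compound `COC(=O)[C:2](C#N)=[N+:1]=[N-:6]` has C2 as its carbon end. C2 carries a methyl ester group and a cyano group and is double-bonded to N1. N1 holds a formal positive charge, and the terminal atom N6 holds a formal negative charge. The alkene `N#C[CH:8]=[CH2:4]` is acrylonitrile. Its carbon C8 carries a cyano group and one hydrogen, and C4 is the methylene end, with two hydrogens. The atoms pair up as C2 with C4 and N6 with C8: the carbon end of the diazo compound meets the methylene end, and the terminal nitrogen meets the carbon that bears the cyano group. The two cyano groups and the ester group stand outside the list of bonds that change.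

At the saddle point the reacting atoms form a ring of five atoms, and the ester carbonyl group is s-trans to the reacting C2-N1 double bond.

The product `COC(=O)[C@:2]1(C#N)[N:1]=[N:6][C@H:8](C#N)[CH2:4]1` holds a new five-membered ring of C2, C4, C8, N6 and N1, and it has no formal charges. C2 now bears the ester group, the cyano group, N1 and C4; C8 bears its cyano group, its hydrogen, N6 and C4.

Barriers from the separated molecules, in electronic energy, in the gas phase, on geometries optimised at B3LYP-D3(BJ)/def2-SVP.

At M06-2X/def2-TZVP this step's barrier is 21.9 kcal/mol, at ωB97M-V/def2-TZVP 20.1 kcal/mol: a move by -1.8 kcal/mol.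

For that change the class's median is -1.5 kcal/mol over 633 steps computed alike; eight of ten lie between -2.0 kcal/mol and -0.9 kcal/mol; this step lies inside that span.

Add the class's median to a barrier at M06-2X/def2-TZVP: in eight of ten or more of these steps the sum lay within 0.6 kcal/mol of the barrier at ωB97M-V/def2-TZVP; on a next step of the class allow for as much.

This step's own sum, 20.4 kcal/mol, misses its barrier at ωB97M-V/def2-TZVP by 0.3 kcal/mol: within the allowance.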